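How high is the barrier when the acetyl group in `C[C:8](=O)[CH2:4][C:6](=[O:1])N(C)N` moves from C4 to O1, and what does the transition state look like?

Let us begin where the forecaster began. It could see the structures and the list of bonds that change, and it could see no number from the calculation. So look at what was on the page. In the reactant, C4 is a methylene carbon standing between two carbonyl carbons. On one side is the amide carbon C6, which carries O1 and a nitrogen. On the other side is the ketone carbon C8, which carries a methyl group. In the product, `[CH2:4]=[C:6]([O:1][C:8](C)=O)N(C)N`, C8 is attached to O1, and C4 is a methylene end joined to C6 by a double bond. To get there, C8-O1 forms and C4-C8 breaks, while C4-C6 gains double-bond character and C6-O1 drops to a single bond. The reacting atoms form a ring of four atoms at the transition state.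

Now follow the reasoning from those structures. One would expect O1 to act as the nucleophile and C8 as the electrophile. The forecaster reasoned that the nitrogen on C6 would push electron density onto O1 and make it a stronger nucleophile. The forecaster judged that a ring of four atoms would force the orbitals to meet at poor angles, so the barrier should be high. The forecaster concluded that the barrier would be high but somewhat eased by that nitrogen. The forecaster expected the product to lie above the reactant. The forecaster reasoned that such a step should have a transition state resembling the product, and that its position would be late. The forecaster pictured a transition state in which C4-C8 would be stretched and C8-O1 would not yet be short.

Now we can turn to the calculation, and we will take it one item at a time. The path has a single stage. Before we talk about energies, you need one convention: unless something else is named, an energy here is an electronic energy at ωB97M-V/def2-TZVP on geometries from B3LYP-D3(BJ)/def2-SVP in the gas phase, and a barrier is counted from the minimum at the reactant end of the path. For the step as a whole, the calculation arrives at a reaction energy in electronic energy between the minima at the two ends of the path at ωB97M-V/def2-TZVP//B3LYP-D3(BJ)/def2-SVP in the gas phase that comes to 22.8 kcal/mol. For the climb itself, it gives a barrier of 52.9 kcal/mol in electronic energy above the minimum at the reactant end of the path at ωB97M-V/def2-TZVP//B3LYP-D3(BJ)/def2-SVP in the gas phase. The blind forecast of 46.0 kcal/mol for the barrier in electronic energy above the minimum at the reactant end of the path at ωB97M-V/def2-TZVP//B3LYP-D3(BJ)/def2-SVP in the gas phase was 6.9 kcal/mol too low.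

Next come the geometries, and we can take the bond that breaks. The optimised structure has C4-C8 measuring 1.53 Å at the reactant end of the path, and then C4-C8 measuring 2.09 Å at the transition state. The forecast of 2.10 Å for C4-C8 was 0.01 Å too long, which counts as a hit. Turning to the new bond, the path offers C8-O1 measuring 1.38 Å at the product end of the path, and also C8-O1 measuring 1.70 Å at the transition state. The forecast of 1.90 Å for C8-O1 was 0.20 Å too long.

You also asked what the transition state looks like, and for that we need one more convention: the bond orders are of Wiberg's kind, in the IAO basis and the charges are IAO charges, at B3LYP-D3(BJ)/def2-SVP. Let us take the atoms in turn. For the acetyl carbon, the path runs from 0.40 e on C8 at the reactant end of the path to 0.47 e on C8 at the transition state. The methylene carbon goes from -0.34 e on C4 at the reactant end of the path to -0.49 e on C4 at the transition state. The oxygen goes from -0.49 e on O1 at the reactant end of the path to -0.43 e on O1 at the transition state.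

Now the bonds themselves. The two that form and break show a bond order of 0.53 for C8-O1 and a bond order of 0.40 for C4-C8. The pair around C6 shows a bond order of 1.27 for C4-C6 and a bond order of 1.26 for C6-O1. Set against the two ends of the path, C8-O1 has covered 52% of the way to its product bond order, and C4-C8 has covered 59% of the way to its product bond order. On average the two forming and breaking bonds stand at 56% of their change in bond order. The blind forecast that the transition state would be late does not hold: the transition state is central.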